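`Cl/[CH:2]=[CH:4]/[CH:6]=[CH2:9].CC(=O)[C:8](C)=[CH2:1]`

One position changes in this series: the group on C2 of the diene. Four groups are tried there: chloro in `C=C/C=C/Cl`, fluoro in `C=C/C=C/F`, nitro in `C=C/C=C/[N+](=O)[O-]` and bromo in `C=C/C=C/Br`. The partner stays the same throughout, the ketone `C=C(C)C(C)=O`. As a working drawing I take the chloro member, `Cl/[CH:2]=[CH:4]/[CH:6]=[CH2:9].CC(=O)[C:8](C)=[CH2:1]>>CC(=O)[C@@:8]1(C)[CH2:9][CH:6]=[CH:4][C@H:2](Cl)[CH2:1]1`, and the labels carry over to the other three.

Here is what all four have to do. Two new carbon-carbon bonds form: C9-C8 is one new bond and C2-C1 is the other. The diene and the ketone join up into a ring of six carbon atoms. No bond is lost. C6-C4 rises to a double bond. C9-C6, C4-C2 and C8-C1 each drop to a single bond.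

Now, where does the change sit? C2 is itself one of the reacting atoms: it is the diene carbon that takes the new bond to C1. So the varied group stands directly on one of the four carbons that form new bonds. At the other end of the diene, three bonds along the chain from C2, lies C9, a plain methylene end, and it takes the new bond to C8. The ketone partner has two different sides as well: C1 is a plain methylene end, while C8 carries a methyl group and an acetyl group. As drawn, C2-C1 joins the carbon with the varied group to a plain methylene, and C9-C8 joins a plain methylene to the carbon with two groups.

The members sort into two groups as drawn. In the chloro, fluoro and bromo members a single halogen atom sits on C2. In the nitro member, C2 bears a nitrogen, drawn with a positive formal charge and joined to two oxygens, one of them drawn with a negative charge.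

That leaves plain questions for a chemist who has to pick a group. How high is the climb for each member, and how wide is the spread? How much energy comes out once the ring is made? At the top of the climb, what do the two new bonds and C2 look like?

Some bookkeeping comes ahead of any energy: barriers are counted from the separated molecules; unless something else is named they are given in electronic energy, in the gas phase, at ωB97M-V/def2-TZVP//B3LYP-D3(BJ)/def2-SVP. As for the height of the climb, in rising order of the barrier in electronic energy above the separated molecules at ωB97M-V/def2-TZVP//B3LYP-D3(BJ)/def2-SVP in the gas phase: the nitro member, 18.7 kcal/mol, and the fluoro member, 19.2 kcal/mol, and the bromo member, 19.4 kcal/mol, and the chloro member, 19.6 kcal/mol, about the same. Across the four, that comes to a range of 0.9 kcal/mol between the lowest and the highest value of the barrier in electronic energy above the separated molecules at ωB97M-V/def2-TZVP//B3LYP-D3(BJ)/def2-SVP in the gas phase in the series. Beside it stands a range of 0.9 kcal/mol between the lowest and the highest value of the barrier in electronic energy above the separated molecules at B3LYP-D3(BJ)/def2-SVP in the gas phase in the series.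

Next comes the finished ring. Does the energy of the whole reaction change from member to member along with the climb? With the chloro group on the ring, the calculation returns a reaction energy of -45.5 kcal/mol in electronic energy between the separate, relaxed molecules of the two sides at ωB97M-V/def2-TZVP//B3LYP-D3(BJ)/def2-SVP in the gas phase for the chloro member. The fluoro group on the ring goes with a reaction energy of -45.0 kcal/mol in electronic energy between the separate, relaxed molecules of the two sides at ωB97M-V/def2-TZVP//B3LYP-D3(BJ)/def2-SVP in the gas phase for the fluoro member. The nitro group on the ring brings a reaction energy of -45.7 kcal/mol in electronic energy between the separate, relaxed molecules of the two sides at ωB97M-V/def2-TZVP//B3LYP-D3(BJ)/def2-SVP in the gas phase for the nitro member. For the bromo group on the ring, the figure is a reaction energy of -46.5 kcal/mol in electronic energy between the separate, relaxed molecules of the two sides at ωB97M-V/def2-TZVP//B3LYP-D3(BJ)/def2-SVP in the gas phase for the bromo member.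

Now for the top of the climb itself. A note on terms comes in here: by bond order is meant the Wiberg bond order in the IAO basis, by charge the IAO charge, at B3LYP-D3(BJ)/def2-SVP. How far along the path does that top sit? The transition state is early in all four members.

Each new bond has a length at that point, and the two are worth taking one at a time. Start with the bond from C9 to C8: in rising order of the length of C9-C8 at the transition state: the nitro member, 2.42 Å, and the bromo member, 2.44 Å, and the chloro member, 2.44 Å, about the same; the fluoro member, 2.51 Å. Then comes the bond at the carbon with the varied group: in rising order of the length of C2-C1 at the transition state: the fluoro member, 2.06 Å; the chloro member, 2.10 Å, and the bromo member, 2.11 Å, and the nitro member, 2.13 Å, about the same. Inside one member, which of the two new bonds has come further? At the transition state of the chloro member, C9-C8 is less advanced than C2-C1. In the same way, at the transition state of the fluoro member, C9-C8 is less advanced than C2-C1, and at the transition state of the bromo member, C9-C8 is less advanced than C2-C1. The remaining pair of distances belongs to the nitro group: C9-C8 at the transition state of the nitro member, 2.42 Å, is longer than C2-C1, 2.13 Å.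

The final look goes to the atom that carries the group. How does its charge differ across the four? In rising order of the charge on C2 at the transition state: the bromo member, -0.16 e; the chloro member, -0.11 e; the nitro member, -0.08 e; the fluoro member, 0.19 e.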